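Note to self, the groups around the reacting atoms as drawn in `O=[C:8]1[CH:4]=[C:2](C2OCCO2)[C@H:3]1Cl>>O=[C:8]=[CH:4]/[C:2](C1OCCO1)=[CH:3]/Cl`: C3 carries a chlorine and a hydrogen, C2 carries a dioxolane ring through that ring's acetal carbon, C4 carries one hydrogen, and C8 carries the carbonyl oxygen.

The step drawn here, read from left to right, is an electrocyclic ring opening of a cyclobutenone to a vinylketene.

The reactant has one carbocycle with four members, running C8, C4, C2, C3 and back to C8. C8 is the ketone carbon, bonded to C4 and to C3. The ring's double bond is C4-C2, and C2 has no hydrogen on it. C3 is the saturated ring carbon and the stereocentre, so the chlorine stands on a carbon alpha to the carbonyl, and the dioxolane ring stands on the alkene carbon beta to it. That dioxolane ring has five members, three carbons and two oxygens, and none of its bonds changes.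

Four bonds change, all of them in the carbocycle. C8-C3 breaks, and no bond forms between atoms that were apart. C8-C4 rises to a double bond. C2-C3 rises to a double bond. C4-C2 drops to a single bond. No hydrogen moves, and the chlorine stays on C3.

The product `O=[C:8]=[CH:4]/[C:2](=[CH:3]/Cl)C1OCCO1` has lost the carbocycle and has two new double bonds: a ketene unit, with C8 bearing its oxygen and C4 its hydrogen, and an alkene between C2 and C3. C3 is no longer a stereocentre, and the new alkene is drawn with the chlorine trans to C4.

Gas phase, electronic energies, barriers from the reactant at its lowest located minimum; the geometries come from B3LYP-D3(BJ)/def2-SVP.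

Between B3LYP/def2-SVP and B3LYP-D3(BJ)/def2-SVP this step's barrier moves by +0.2 kcal/mol: from 22.9 kcal/mol to 23.1 kcal/mol.

Its class, 578 steps computed alike, has a median of -0.5 kcal/mol for that change, with eight of ten from -1.3 kcal/mol to +0.1 kcal/mol: this step lies over the upper end of that span.

Between B3LYP/def2-SVP and B3LYP-D3(BJ)/def2-SVP the class's median move is small, -0.5 kcal/mol: on a next step of this class computed alike it is the allowance that counts: 0.8 kcal/mol around the barrier at B3LYP/def2-SVP with the median added, as in eight of ten or more of these steps.

This step's own sum, 22.4 kcal/mol, misses its barrier at B3LYP-D3(BJ)/def2-SVP by 0.7 kcal/mol: within the allowance.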